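Let us start with what you can read straight off the drawings. Here is the ring alkene of the methyl member: `C[C:1]1=[CH:8]CCC1=O`. You see a five-membered ring with a carbonyl group, and a double bond between C1 and C8. C1 carries the methyl group and is bonded to the carbonyl carbon as well. C8 carries a hydrogen and is bonded to a ring methylene. Now the ring alkene of the bromo member: `O=C1CC[CH:8]=[C:1]1Br`. It is the same ring, with a bromine atom on C1 in place of the methyl group.

Both alkenes meet one partner, `[CH2:9]=[O+:3][O-:5]`, with its methylene end C9, its middle oxygen O3 and its terminal oxygen O5. What happens to them? Read it from the methyl member's reaction: `[CH2:9]=[O+:3][O-:5].C[C:1]1=[CH:8]CCC1=O>>C[C@:1]12C(=O)CC[C@H:8]1[O:5][O:3][CH2:9]2`. C9-C1 forms and O5-C8 forms. C1-C8 drops to a single bond, and so does C9-O3. The product of the bromo member is `O=C1CC[C@@H]2OOC[C@]12Br`.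

The varied group stands directly on C1, an atom that gains a bond. That leaves you with some questions. What does this swap do to the barrier? How far has C9-C1 come at the transition state, the bond at the changed atom itself? And O5-C8, at the other end of the old double bond?

Take the barrier to begin with, and fix the convention: unless something else is named, an energy here is an electronic energy at ωB97M-V/def2-TZVP on geometries from B3LYP-D3(BJ)/def2-SVP in the gas phase, and a barrier is counted from the separated molecules. In the calculation, from the methyl member to the bromo member the barrier in electronic energy above the separated molecules at ωB97M-V/def2-TZVP//B3LYP-D3(BJ)/def2-SVP in the gas phase goes down by 1.5 kcal/mol, from -4.8 kcal/mol to -6.3 kcal/mol.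

Now open up each transition state. Bond orders are Wiberg bond orders in the IAO basis and charges are IAO charges, at B3LYP-D3(BJ)/def2-SVP. Each member's transition state has the endo shape. Where on the path does it lie? The transition state is early in both members. Next, the bond at the changed atom and its partner bond in the methyl member. How do they stand against each other? O5-C8 and C9-C1 are about equally far along at the transition state of the methyl member. And with the two members side by side? The two members are about the same in the share of its change in bond order that C9-C1 has made, the share of its change in bond order that O5-C8 has made, the charge on C9, the charge on O5 and the charge on C8, all at the transition state.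

That leaves the carbon that carries the varied group. What charge does it hold? The charge on C1 at the transition state of the bromo member, -0.18 e, is more negative than that at the transition state of the methyl member, -0.08 e.

Where does each step end? The methyl member comes to a reaction energy of -66.2 kcal/mol in electronic energy between the separate, relaxed molecules of the two sides at ωB97M-V/def2-TZVP//B3LYP-D3(BJ)/def2-SVP in the gas phase for the methyl member. The bromo member comes to a reaction energy of -67.2 kcal/mol in electronic energy between the separate, relaxed molecules of the two sides at ωB97M-V/def2-TZVP//B3LYP-D3(BJ)/def2-SVP in the gas phase for the bromo member.

Now take the two barriers once more, as the geometry calculation itself gives them. The barrier in electronic energy above the separated molecules at B3LYP-D3(BJ)/def2-SVP in the gas phase for the methyl member, -8.0 kcal/mol, is higher than that for the bromo member, -9.6 kcal/mol.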